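`CO[C-:8]([CH:3]=[CH2:9])[N+:5]#[C:7]C>>CO[C:8]1=[CH:3][CH2:9][C:7](C)=[N:5]1`

`COc1ccc([C-:8]([CH:3]=[CH2:9])[N+:5]#[C:7]C)cc1>>COc1ccc([C:8]2=[CH:3][CH2:9][C:7](C)=[N:5]2)cc1`

The two reactions shown share their class: either one, taken from left to right as drawn, is a 1,5-electrocyclisation of a C-vinyl nitrile ylide.

One change separates the two drawings: the methoxy member carries a methoxy group on C8, and the 4-methoxyphenyl member carries a 4-methoxyphenyl group on that same atom. On the left-hand side of each reaction stands an open chain. C8 bears the formal negative charge and is bonded to the changed group, to N5 and to C3, and C3 is double-bonded to the terminal C9. N5 bears the formal positive charge and is triple-bonded to C7, which carries a methyl group. On the right-hand side stands a ring of five atoms, C8, C3, C9, C7 and N5, with no formal charges. The new bond is C7-C9, and it closes the ring. No drawn bond breaks. C8-C3 rises to a double bond and C3-C9 drops to a single bond, while N5 and C7, triple-bonded on the left, are double-bonded on the right. The changed group stands on C8 on both sides, directly on an atom whose bonds change. In the methoxy member its oxygen is the atom bonded to C8. In the 4-methoxyphenyl member a ring carbon is bonded to C8, and the methoxy oxygen stands on the ring carbon opposite.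

At neither level is a structure relaxed again: reactants and products stand as optimised at B3LYP-D3(BJ)/def2-SVP; one definition serves both members: right-hand side less left-hand side, taken between the reactant and the product, each at its lowest located minimum; a difference of 1.0 kcal/mol or less is too close to call; above that, the lower reaction energy is the more negative or less positive one; what is compared throughout is the electronic reaction energy in the gas phase.

For the reaction energy at B3LYP/def2-SVP the calculation returns -44.9 kcal/mol for the methoxy member and -43.3 kcal/mol for the 4-methoxyphenyl member; the two differ by 1.6 kcal/mol, with the methoxy member the lower.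

At B3LYP-D3(BJ)/def2-SVP, -45.8 kcal/mol is computed as the reaction energy of the methoxy member, -43.7 kcal/mol as that of the 4-methoxyphenyl member: the methoxy member is lower in reaction energy by 2.1 kcal/mol.

Subtracting the methoxy member's reaction energy from the 4-methoxyphenyl member's gives the energy of a formal exchange: the 4-methoxyphenyl member's reaction forwards, the methoxy member's backwards.

From B3LYP/def2-SVP to B3LYP-D3(BJ)/def2-SVP, -0.9 kcal/mol is the shift of the methoxy member's reaction energy and -0.4 kcal/mol that of the 4-methoxyphenyl member's; the difference reads +1.6 kcal/mol at B3LYP/def2-SVP and +2.1 kcal/mol at B3LYP-D3(BJ)/def2-SVP and so changes by 0.5 kcal/mol.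

The count for this class covers 112 pairs built from 98 reactions: by size, reaction energies shift by 0.9 kcal/mol in the median and differences change by 0.5 kcal/mol; eight in ten differences change by no more than 1.0 kcal/mol; ranking is possible at B3LYP/def2-SVP for 85 pairs: at B3LYP-D3(BJ)/def2-SVP the ranking comes out the same in 77, opposite in none, too close to call in 8; this pair was itself counted.

Looking ahead to the next pair of this class, take the difference as it stands at B3LYP/def2-SVP and use that value at B3LYP-D3(BJ)/def2-SVP: eight pairs out of ten stay within 1.0 kcal/mol; of the 85 ranked pairs the ranking survives in 77; for a single reaction energy the median shift is 0.9 kcal/mol, above the difference's 0.5 kcal/mol yet under two times that; whether either level is right in itself, these counts do not say.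

This pair: a change of 0.5 kcal/mol in the difference, within the 1.0 kcal/mol that covers eight pairs in ten; the ranking is the same both times: the methoxy member lies lower at B3LYP/def2-SVP and at B3LYP-D3(BJ)/def2-SVP.

How often such an estimate holds was counted on some computed cases of the class; for further cases it may hold less often.

B3LYP-D3(BJ)/def2-SVP puts the reaction energies too high: on the same geometries ωB97M-V/def2-TZVP gives -54.4 kcal/mol for the methoxy member and -52.6 kcal/mol for the 4-methoxyphenyl member.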